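Which groups sit on the reacting atoms of `C[c:7]1[n:8][n:2][n:1](-c2ccc(-c3ccc(F)cc3)cc2)[n:4]1`? C7, the one ring carbon, carries a methyl group. N1 carries a phenyl ring, and the para position of that phenyl ring holds a second phenyl ring with a fluorine para to the link between the two. N8, N2 and N4 carry no substituent.

What is drawn from left to right? The reaction is `C[c:7]1[n:8][n:2][n:1](-c2ccc(-c3ccc(F)cc3)cc2)[n:4]1>>C[C:7]#[N+:4][N-:1]c1ccc(-c2ccc(F)cc2)cc1.[N:8]#[N:2]`

As drawn, from left to right, this step is a loss of dinitrogen from a 2-substituted tetrazole to a nitrile imine.

How are the ring atoms arranged? The ring has five atoms. From C7 the path runs through N8, N2 and N1 to N4, and N4 is bonded to C7. The aryl-bearing N1 is therefore flanked by N2 and N4, and C7 by N8 and N4.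

Which bonds break? Two bonds of the ring break: C7-N8 and N1-N2. The atoms N8 and N2 lie between these two bonds and depart as one unit.

What stands on the right-hand side? The two-atom fragment is `[N:8]#[N:2]`, in which N2-N8 is drawn as a triple bond. The other product is `C[C:7]#[N+:4][N-:1]c1ccc(-c2ccc(F)cc2)cc1`, an open chain with no ring of nitrogen atoms. In it, C7-N4 is drawn as a triple bond, N4 bears a formal positive charge, and N1 bears a formal negative charge. The formal charges of this chain cancel, and the reactant as drawn bears none.

All barriers rest on electronic energies from B3LYP-D3(BJ)/def2-SVP; nothing was optimised in a solvent model: the gas-phase geometries are kept, and the energy in such a model is computed on them as they are; every barrier is taken from the reactant at its lowest located minimum.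

For this step the calculation gives a barrier of 39.9 kcal/mol in a conductor-like polarizable continuum model of acetonitrile and of 40.6 kcal/mol in the SMD (solvation model based on density) continuum model of acetonitrile; the shift with the change of model is +0.7 kcal/mol.

In the class as counted, 274 steps, the median of the shifts is +1.1 kcal/mol, and +0.7 kcal/mol to +1.3 kcal/mol is the span of eight in ten; this step, itself counted, lies at the lower edge of that span.

For a further step that belongs to this class, its barrier in the conductor-like model of acetonitrile plus 1.1 kcal/mol stands for the one in the SMD model of acetonitrile, in most cases within 0.4 kcal/mol, the farthest that the span runs from its median; no error of a continuum model is in that margin, only the spread of the shift.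

On the present step 39.9 kcal/mol plus 1.1 kcal/mol comes out at 41.0 kcal/mol, while the SMD model of acetonitrile gives 40.6 kcal/mol, and that leaves 0.4 kcal/mol, inside the margin; without the 1.1 kcal/mol of the rule the gap is 0.7 kcal/mol.

How often such an estimate holds was counted on some computed cases of the class; for further cases it may hold less often.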